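What sits on the reacting atoms in `C[C:4]#[N+:8][CH2-:5].C[C:3]#[C:1]c1cccc(C#N)c1>>C[C:4]1=[N:8][CH2:5][C:1](c2cccc(C#N)c2)=[C:3]1C`? On the left, C4 carries a methyl group and is triply bonded to N8, which bears a formal positive charge. N8 is joined to the methylene end C5, which bears a formal negative charge. In the alkyne, C3 carries a methyl group and C1 carries a benzene ring that bears a cyano group.

Which bonds must form? The bonds C4-C3 and C5-C1 form in the same step. The product on the right holds a five-membered ring. The step drawn here, read from left to right, is a 1,3-dipolar cycloaddition of a nitrile ylide to an alkyne.

What would one expect of the barrier? The forecaster reasoned that this dipole should be among the most reactive, with a small frontier-orbital gap. It judged that bending the dipole would cost little. It reasoned that the cyanophenyl ring should lower the empty orbital of the alkyne and, mistakenly, that the ring should make C1 the better acceptor for C5; such a ring in fact makes the far carbon, C3, the better acceptor. The forecaster expected the groups on the alkyne to cost a little conjugation at the saddle point.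

And what would one expect of the energy released? The forecaster reasoned that two strong carbon-carbon sigma bonds would replace the pi bonds of an energy-rich dipole and an alkyne. It concluded that the step should run steeply downhill, and that aryl conjugation in the product alkene should add slightly to this.

How high is the barrier in the calculation? To put a figure on it, barriers are counted from the separated molecules; unless something else is named they are given in electronic energy, in the gas phase, at ωB97M-V/def2-TZVP//B3LYP-D3(BJ)/def2-SVP. The calculation finds a barrier of 8.5 kcal/mol in electronic energy above the separated molecules at ωB97M-V/def2-TZVP//B3LYP-D3(BJ)/def2-SVP in the gas phase. The blind forecast of 11.0 kcal/mol for the barrier in electronic energy above the separated molecules at ωB97M-V/def2-TZVP//B3LYP-D3(BJ)/def2-SVP in the gas phase came out 2.5 kcal/mol too high.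

What does the kind of energy change? Zero-point motion is the opening correction, and it brings a barrier of 9.2 kcal/mol in electronic energy with zero-point energy above the separated molecules at ωB97M-V/def2-TZVP//B3LYP-D3(BJ)/def2-SVP in the gas phase. Thermal terms at the next stage yield a barrier of 9.0 kcal/mol in enthalpy above the separated molecules at ωB97M-V/def2-TZVP//B3LYP-D3(BJ)/def2-SVP in the gas phase. The activation quantity that enters the rate of a step also weighs, at a given temperature, the ways in which the molecules can move. For this step the computed value is a barrier of 21.4 kcal/mol in free energy (harmonic, 1 atm) above the separated molecules at ωB97M-V/def2-TZVP//B3LYP-D3(BJ)/def2-SVP in the gas phase. A different treatment of the soft vibrations gives a barrier of 22.2 kcal/mol in free energy (low modes after Grimme, 1 atm) above the separated molecules at ωB97M-V/def2-TZVP//B3LYP-D3(BJ)/def2-SVP in the gas phase. Changing the standard state brings a barrier of 19.5 kcal/mol in free energy (harmonic, 1 M) above the separated molecules at ωB97M-V/def2-TZVP//B3LYP-D3(BJ)/def2-SVP in the gas phase. With both changes in place, the step has a barrier of 20.4 kcal/mol in free energy (low modes after Grimme, 1 M) above the separated molecules at ωB97M-V/def2-TZVP//B3LYP-D3(BJ)/def2-SVP in the gas phase.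

Does the starting point of the count matter? The two molecules can also be counted from the pair at the reactant end of the path, and there the saddle point stands at a barrier of 12.3 kcal/mol in electronic energy above the complex of the two partners at ωB97M-V/def2-TZVP//B3LYP-D3(BJ)/def2-SVP in the gas phase. From that same zero, the free energy gives a barrier of 14.2 kcal/mol in free energy (low modes after Grimme, 1 M) above the complex of the two partners at ωB97M-V/def2-TZVP//B3LYP-D3(BJ)/def2-SVP in the gas phase.

Where does the step lead? The path ends with a reaction energy of -91.3 kcal/mol in electronic energy between the minima at the two ends of the path at ωB97M-V/def2-TZVP//B3LYP-D3(BJ)/def2-SVP in the gas phase. The geometry level itself gives a reaction energy of -85.7 kcal/mol in electronic energy between the minima at the two ends of the path at B3LYP-D3(BJ)/def2-SVP in the gas phase. The step also has a reaction energy of -95.2 kcal/mol in electronic energy between the separate, relaxed molecules of the two sides at ωB97M-V/def2-TZVP//B3LYP-D3(BJ)/def2-SVP in the gas phase. The blind forecast of -76.0 kcal/mol for the reaction energy in electronic energy between the separate, relaxed molecules of the two sides at ωB97M-V/def2-TZVP//B3LYP-D3(BJ)/def2-SVP in the gas phase came out 19.2 kcal/mol too high.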